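In `N#Cc1ccc([C@@:4]2(c3ccccc3)[CH2:7][C:8](=O)[O:1]2)cc1>>N#Cc1ccc([C:4](c2ccccc2)=[CH2:7])cc1.O=[C:8]=[O:1]`, the bonds C7-C8 and C4-O1 have to break, so what is each molecule on the two sides, and what becomes of those atoms?

As drawn, from left to right, this step is a loss of carbon dioxide from a beta-lactone ([2+2] cycloreversion to an alkene).

C7-C8 breaks and C4-O1 breaks, and neither pair of atoms is joined on the product side. C7-C4, a single bond on the left, rises to a double bond on the right, and O1-C8, also single on the left, rises to a double bond as well.

The left side is one molecule, a beta-lactone. Its core is a four-membered ring of three carbons and one oxygen. C8 is the carbonyl carbon of the ring ester: it carries a doubly bonded oxygen outside the ring, and O1 is the ring oxygen that joins it to C4. C7 is a methylene carbon between C4 and C8. C4 bears two aryl groups, a plain phenyl ring and a phenyl ring with a cyano group para to C4. With O1 and C7 that makes four different groups on C4, and the drawing marks it as a stereocentre.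

The right side is two molecules. One is an alkene with C7 as its methylene end and both aryl groups on C4, which is no stereocentre there. The other is carbon dioxide, whose carbon is C8 and whose oxygens are O1 and the former carbonyl oxygen.

The level is B3LYP-D3(BJ)/def2-SVP in the gas phase, for geometries and harmonic frequencies too; in this class one molecule becomes two; a reaction energy here is the product side's energy less the reactant side's, taken between the separate, relaxed molecules of the two sides; each species counts as an ideal gas at 1 atm, 298.15 K. The electronic reaction energy of this step, -12.5 kcal/mol, becomes -25.3 kcal/mol in free energy: the correction amounts to -12.8 kcal/mol. -11.3 kcal/mol is the entropy term by itself: splitting one molecule into two trades vibration for translation and rotation; zero-point energy and thermal enthalpy make up the other -1.5 kcal/mol of the correction. Taking every class together, over 8,144 computed steps in which one molecule becomes two, none larger than 24 non-hydrogen atoms, the median correction is -15.1 kcal/mol, four in five from -17.1 kcal/mol to -13.3 kcal/mol; where no class is known, take 15.1 kcal/mol off the electronic reaction energy and keep a margin of 2.0 kcal/mol. That margin comes from the steps counted, most of which lose a small molecule, and does not hold for every class: many steps that split a molecule take off about 18 kcal/mol. Among 172 counted steps of this class the median correction is -13.4 kcal/mol; -14.3 kcal/mol to -13.1 kcal/mol holds four in five; the step told here stands over that range. Knowing the class sharpens the estimate: take 13.4 kcal/mol off the electronic reaction energy of a further step to reach the one in free energy, margin 0.9 kcal/mol, that range's farthest reach from its median; neither margin says how accurate a reaction energy is at this level: each measures the spread of the correction. For this step the count of molecules alone leads to -27.6 kcal/mol, the calculation to -25.3 kcal/mol: a gap of 2.3 kcal/mol, outside the count's margin of 2.0 kcal/mol. By the class's median, -12.5 kcal/mol less 13.4 kcal/mol, the estimate for this step is -25.9 kcal/mol: a gap of 0.6 kcal/mol to the computed -25.3 kcal/mol, inside the class's margin of 0.9 kcal/mol; the nearer estimate is the class's; a step beyond the end of the class's range that lies nearer the median can still lie inside the class's margin, which is that range's longer side.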